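We start from what is drawn: `Brc1cccc([C:3]2=[CH:8][C:4](=[O:6])[C:9](=[O:1])[O:7]2)c1>>Brc1cccc([C:3]([CH:8]=[C:4]=[O:6])=[O:7])c1.[C-:9]#[O+:1]`. The ring in the reactant has five members: C3, C8, C4, C9 and O7. C3 carries the aryl ring with its bromine, and it is joined to C8 by a double bond and to the ring oxygen O7 by a single one. C8 carries a hydrogen and links on to C4. C4 and C9 sit side by side, each with a carbonyl oxygen, O6 on C4 and O1 on C9, and C9 closes the ring through O7.

Now we read across the arrow on the board.

As drawn, from left to right, this step is a loss of carbon monoxide from a furan-2,3-dione to an alpha-oxoketene.

Two bonds break, O7-C9 and C9-C4, and C9 and O1 leave the ring as carbon monoxide, with C9-O1 rising to a triple bond. O7 stays on C3, and O7-C3 rises to a double bond. C8-C3 drops to a single bond, and C4-C8 rises to a double bond. What remains is `[O:6]=[C:4]=[CH:8][C:3](=[O:7])c1cccc(Br)c1`, with the aryl group still on C3.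

We locate the saddle point between these two sides, and the minima on both sides, at B3LYP-D3(BJ)/def2-SVP. Every other level here is a single point on those geometries. Two questions now stand on the board. How high is this saddle point above the reactant? And how far does that height differ from one level to the next?

For the energies we agree on one convention: unless something else is named, an energy here is an electronic energy at B3LYP-D3(BJ)/def2-SVP in the gas phase, and a barrier is counted from the reactant at its lowest located minimum.

We keep the geometries, change the level and take the shifts ahead of the barriers themselves. Computed on those structures, in electronic energy in the gas phase, the change from B3LYP-D3(BJ)/def2-SVP to B3LYP/6-31G(d)//B3LYP-D3(BJ)/def2-SVP moves the barrier, counted from the reactant at its lowest located minimum, by 0.8 kcal/mol, which counts as about the same. For the next level, in electronic energy in the gas phase, the change from B3LYP-D3(BJ)/def2-SVP to B3LYP-D3(BJ)/def2-TZVP//B3LYP-D3(BJ)/def2-SVP lowers the barrier, counted from the reactant at its lowest located minimum, by 3.1 kcal/mol. And for the last of the three, in electronic energy in the gas phase, the change from B3LYP-D3(BJ)/def2-SVP to PBE0-D3(BJ)/def2-TZVP//B3LYP-D3(BJ)/def2-SVP raises the barrier, counted from the reactant at its lowest located minimum, by 4.0 kcal/mol.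

What are the heights themselves? In the same order, with the geometry's own level at the head, on the geometries optimised at B3LYP-D3(BJ)/def2-SVP, the saddle point's and those of the minima on both sides, the barrier in electronic energy above the reactant at its lowest located minimum in the gas phase comes to 28.0 kcal/mol at B3LYP-D3(BJ)/def2-SVP, 27.1 kcal/mol at B3LYP/6-31G(d), 24.8 kcal/mol at B3LYP-D3(BJ)/def2-TZVP and 31.9 kcal/mol at PBE0-D3(BJ)/def2-TZVP.

Now the reaction energies, in that order of levels again. The calculation arrives at a reaction energy in electronic energy between the separate, relaxed molecules of the two sides at B3LYP-D3(BJ)/def2-SVP in the gas phase that comes to 21.7 kcal/mol. Next stands a reaction energy in electronic energy between the separate, relaxed molecules of the two sides at B3LYP/6-31G(d)//B3LYP-D3(BJ)/def2-SVP in the gas phase that comes to 18.9 kcal/mol. Then comes a reaction energy in electronic energy between the separate, relaxed molecules of the two sides at B3LYP-D3(BJ)/def2-TZVP//B3LYP-D3(BJ)/def2-SVP in the gas phase that comes to 15.2 kcal/mol. Last on the board we write a reaction energy in electronic energy between the separate, relaxed molecules of the two sides at PBE0-D3(BJ)/def2-TZVP//B3LYP-D3(BJ)/def2-SVP in the gas phase that comes to 24.7 kcal/mol.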